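`O=[C:7]1[CH2:4][C@:3](c2ccccc2F)(C(F)(F)F)[O:5]1`

Take the bonds C4-C7 and C3-O5 in `O=[C:7]1[CH2:4][C@:3](c2ccccc2F)(C(F)(F)F)[O:5]1>>O=[C:7]=[O:5].Fc1ccccc1[C:3](C(F)(F)F)=[CH2:4]`: what has to be broken, and what has to be made?

The step drawn here, read from left to right, is a loss of carbon dioxide from a beta-lactone ([2+2] cycloreversion to an alkene).

What is the starting molecule? The reactant `O=[C:7]1[CH2:4][C@:3](c2ccccc2F)(C(F)(F)F)[O:5]1` is a four-membered ring of C7, C4, C3 and O5. C7 is a carbonyl carbon: it carries a doubly bonded oxygen outside the ring, and its single bonds run to C4 and to the ring oxygen O5.

Which bonds are lost? C4-C7 breaks, and C3-O5 breaks. These two bonds share no atom, so they lie on opposite sides of the ring, and their loss leaves two fragments: one holds C7 and O5, the other holds C3 and C4.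

What is made? No bond joins two atoms that are apart in the reactant. O5-C7 rises to a double bond in `O=[C:7]=[O:5]`, where C7 has two oxygens as its neighbours. C4-C3 rises to a double bond in `Fc1ccccc1[C:3](C(F)(F)F)=[CH2:4]`.

What sits at the reacting atoms? C3 carries a trifluoromethyl group and a phenyl ring with fluorine on the carbon next to its point of attachment. With C4 and O5, these make four different neighbours, and C3 is drawn as a stereocentre. C4 is a methylene carbon with two hydrogens. In the alkene, C3 has three neighbours and is no stereocentre.

Every barrier is taken from the reactant at its lowest located minimum; the barriers told here are electronic energies, all at B3LYP-D3(BJ)/def2-SVP; nothing was optimised in a solvent model: the gas-phase geometries are kept, and the energy in such a model is computed on them as they are.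

This step's barrier is 38.8 kcal/mol in the gas phase and 36.7 kcal/mol in a conductor-like polarizable continuum model of toluene: a change of -2.1 kcal/mol.

In the class as counted, 172 steps, the shift of the barrier has -2.1 kcal/mol as its median and -3.5 kcal/mol to -0.3 kcal/mol as the span of eight in ten; this step, itself counted, lies within that span.

When a further step of the class is taken up, its barrier in the gas phase less 2.1 kcal/mol stands for the one in the conductor-like model of toluene; the margin on that is 1.8 kcal/mol (so far does the span reach from its median); the margin takes up the spread of the shift: how near a continuum model comes to a real solvent is another matter; with 1.8 kcal/mol of margin on 2.1 kcal/mol, eight cases of ten share the sign of the shift, while its size runs from -3.5 kcal/mol to -0.3 kcal/mol.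

Put to this step, the rule gives 38.8 kcal/mol less 2.1 kcal/mol, or 36.7 kcal/mol: to the tenth the barrier computed in the conductor-like model of toluene; without the 2.1 kcal/mol of the rule the gap is 2.1 kcal/mol. On the same geometries the more reliable ωB97M-V/def2-TZVP gives this step a gas-phase barrier of 47.3 kcal/mol.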